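Read from the structures of `CO[C@@H:3]1[CH:2]=[C:4](CC#N)[C:7]1=O>>CO/[CH:3]=[CH:2]\[C:4](CC#N)=[C:7]=O`, the methoxy group and one hydrogen stand on C3, one hydrogen stands on C2, and the cyanomethyl group stands on C4. C7 is the carbonyl carbon, bonded to C3 and C4, and it carries no other substituent beside its oxygen. The reactant as drawn holds a four-membered ring of C3, C2, C4 and C7. Comparing the two sides, C7-C3 breaks, C7-C4 rises to a double bond, C2-C3 rises to a double bond and C4-C2 drops to a single bond. The bond that breaks thus joins the carbon bearing the methoxy group to the carbonyl carbon, and the cyanomethyl group stands on the other ring neighbour of C7. In the drawn product, the chain is open, and C3 and C4 keep their groups. As drawn, from left to right, this step is an electrocyclic ring opening of a cyclobutenone to a vinylketene.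

The saddle point and the minima on both sides were optimised at B3LYP-D3(BJ)/def2-SVP. Three other levels enter as single points on those geometries: M06-2X/6-31G(d), M06-2X/6-311+G(d,p) and ωB97X-D/6-311+G(d,p). What the drawn structures leave open are the energies. How high does the saddle point of this step stand above the reactant at each level? What reaction energy does each level assign to the two sides? And how far does each barrier at a single point lie from the barrier at the level of the geometry?

What follows is electronic energy at B3LYP-D3(BJ)/def2-SVP in the gas phase wherever nothing else is named, with each barrier counted from the reactant at its lowest located minimum. For the step itself, the calculation gives a barrier of 33.0 kcal/mol in electronic energy above the reactant at its lowest located minimum at B3LYP-D3(BJ)/def2-SVP in the gas phase. The first single point yields a barrier of 37.8 kcal/mol in electronic energy above the reactant at its lowest located minimum at M06-2X/6-31G(d)//B3LYP-D3(BJ)/def2-SVP in the gas phase. Next comes a barrier of 37.4 kcal/mol in electronic energy above the reactant at its lowest located minimum at M06-2X/6-311+G(d,p)//B3LYP-D3(BJ)/def2-SVP in the gas phase. The third single point brings a barrier of 38.6 kcal/mol in electronic energy above the reactant at its lowest located minimum at ωB97X-D/6-311+G(d,p)//B3LYP-D3(BJ)/def2-SVP in the gas phase.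

Now the two sides of the arrow. The computed step has a reaction energy in electronic energy between the separate, relaxed molecules of the two sides at B3LYP-D3(BJ)/def2-SVP in the gas phase that comes to -6.8 kcal/mol. From the first single point comes a reaction energy in electronic energy between the separate, relaxed molecules of the two sides at M06-2X/6-31G(d)//B3LYP-D3(BJ)/def2-SVP in the gas phase that comes to -2.7 kcal/mol. The second single point yields a reaction energy in electronic energy between the separate, relaxed molecules of the two sides at M06-2X/6-311+G(d,p)//B3LYP-D3(BJ)/def2-SVP in the gas phase that comes to -4.4 kcal/mol. The third brings a reaction energy in electronic energy between the separate, relaxed molecules of the two sides at ωB97X-D/6-311+G(d,p)//B3LYP-D3(BJ)/def2-SVP in the gas phase that comes to -1.3 kcal/mol.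

What remains is the distance of each barrier from the one at the level of the geometry, taken in the same sequence of levels. In electronic energy in the gas phase, the change from B3LYP-D3(BJ)/def2-SVP to M06-2X/6-31G(d)//B3LYP-D3(BJ)/def2-SVP raises the barrier, counted from the reactant at its lowest located minimum, by 4.8 kcal/mol. For the second single point, in electronic energy in the gas phase, the change from B3LYP-D3(BJ)/def2-SVP to M06-2X/6-311+G(d,p)//B3LYP-D3(BJ)/def2-SVP raises the barrier, counted from the reactant at its lowest located minimum, by 4.4 kcal/mol. For the third, in electronic energy in the gas phase, the change from B3LYP-D3(BJ)/def2-SVP to ωB97X-D/6-311+G(d,p)//B3LYP-D3(BJ)/def2-SVP raises the barrier, counted from the reactant at its lowest located minimum, by 5.6 kcal/mol.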